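In `N[NH:9][CH:8]1O[CH:2]1[CH:1]=[CH2:6]>>N/[N:9]=[CH:8]\O/[CH:2]=[CH:1]/[CH3:6]`, C6-H9 has to be made while N9-H9 and C8-C2 have to be broken. In this step, as in every member of its class, a carbon-hydrogen bond forms, a carbon-carbon bond breaks, a hydrogen-nitrogen bond breaks, a carbon-carbon single bond becomes a double bond, a carbon-nitrogen single bond becomes a double bond and a carbon-carbon double bond becomes a single bond; the members are steps that start from one molecule, all from two public data sets and recomputed here. Of a structure only the changing bonds, and which of them have an atom in common, decide on membership; 10 non-hydrogen atoms is the largest member's size.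

The reactant is an oxirane: C8, C2 and the ring oxygen make up a three-membered ring. C8 carries one hydrogen and a hydrazinyl group attached through N9, and that nitrogen holds H9 beside the terminal amino group. C2 carries one hydrogen and a vinyl group, with C1 as the inner carbon and C6 as the methylene end. H9 leaves N9 and bonds to C6, at the far end of the vinyl group. C8-C2, the ring bond between the two substituted carbons, breaks, and the three-membered ring opens. In the calculation the reacting atoms H9, N9, C8, C2, C1 and C6 form a ring of six atoms at the saddle point. The product is an open-chain ether with two double bonds, one on each side of the oxygen. C8-N9 rises to a double bond, and N9 now bears the amino group and no hydrogen. C2-C1 rises to a double bond, C6-C1 drops to a single bond, and C6 is now a methyl carbon on C1.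

The geometries come from B3LYP-D3(BJ)/def2-SVP; the barriers, electronic energies in the gas phase, count from the minimum at the reactant end of the path. Between M06-2X/def2-TZVP and ωB97M-V/def2-TZVP this step's barrier moves by +0.7 kcal/mol: from 49.2 kcal/mol to 49.9 kcal/mol. Of its class 62 steps are computed alike: for them that move has a median of +1.4 kcal/mol, and eight of ten lie between -0.2 kcal/mol and +2.1 kcal/mol: this step lies inside that span. Here the allowance outweighs the class's median move, +1.4 kcal/mol; take the barrier at M06-2X/def2-TZVP of a next step computed alike and add the median of its class; the barrier at ωB97M-V/def2-TZVP should lie within 1.6 kcal/mol of that: eight of ten or more of the counted steps lay inside. This step's own barriers, 49.2 kcal/mol at M06-2X/def2-TZVP and 49.9 kcal/mol at ωB97M-V/def2-TZVP, differ by 0.7 kcal/mol; the sum with the median, 50.6 kcal/mol, is 0.7 kcal/mol off, within the allowance. This step is one of the 62 steps counted.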